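Notes to self on `CC(=O)N[C:5]#[C:3][CH2:9][O:1][CH:2]=[CH2:6]>>CC(=O)N[C:5]([CH2:6][CH:2]=[O:1])=[C:3]=[CH2:9]`. Start with what sits where in `CC(=O)N[C:5]#[C:3][CH2:9][O:1][CH:2]=[CH2:6]`. C5 is one end of the alkyne and carries the acetamido nitrogen. C3 is the other alkyne carbon and is joined to the methylene C9. C9 hangs on the ether oxygen O1, and O1 sits on the vinyl group made of C2 and C6. In the step C6-C5 forms and O1-C9 breaks. The drawn product `CC(=O)N[C:5]([CH2:6][CH:2]=[O:1])=[C:3]=[CH2:9]` has an aldehyde at C2 and O1 and an allene running over C5, C3 and C9. The reacting atoms form a ring of six atoms at the transition state.

The forecaster reasoned that the cost would lie in partly breaking the ether bond and bending the alkyne while the new carbon-carbon bond is still incomplete. It reasoned that the nitrogen lone pair on the alkyne carbon should polarise the transition state and bring the barrier down. The forecaster judged that this help should be weakened by the amide carbonyl sharing the lone pair. For the reaction energy the forecaster argued that the new carbonyl should drive the step, but that the allene should give back part of this.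

Convention for these notes: what follows is electronic energy at ωB97M-V/def2-TZVP on geometries from B3LYP-D3(BJ)/def2-SVP in the gas phase wherever nothing else is named, with each barrier counted from the minimum at the reactant end of the path. For the saddle point I get a barrier in electronic energy above the minimum at the reactant end of the path at ωB97M-V/def2-TZVP//B3LYP-D3(BJ)/def2-SVP in the gas phase that comes to 31.8 kcal/mol. On the height of the step: the blind forecast of 28.0 kcal/mol for the barrier in electronic energy above the minimum at the reactant end of the path at ωB97M-V/def2-TZVP//B3LYP-D3(BJ)/def2-SVP in the gas phase came out 3.8 kcal/mol too low. The two ends of the path are separated by a reaction energy in electronic energy between the minima at the two ends of the path at ωB97M-V/def2-TZVP//B3LYP-D3(BJ)/def2-SVP in the gas phase that comes to -19.3 kcal/mol. The blind forecast of -14.0 kcal/mol for the reaction energy in electronic energy between the minima at the two ends of the path at ωB97M-V/def2-TZVP//B3LYP-D3(BJ)/def2-SVP in the gas phase came out 5.3 kcal/mol too high.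

Now the kinds of energy. With the vibrational ground state included there is a barrier in electronic energy with zero-point energy above the minimum at the reactant end of the path at ωB97M-V/def2-TZVP//B3LYP-D3(BJ)/def2-SVP in the gas phase that comes to 29.8 kcal/mol. The enthalpy of activation is the enthalpy of the saddle point minus that of the reactant minimum, thermal terms included. Here the calculation has a barrier in enthalpy above the minimum at the reactant end of the path at ωB97M-V/def2-TZVP//B3LYP-D3(BJ)/def2-SVP in the gas phase that comes to 29.5 kcal/mol. Next comes a barrier in free energy (harmonic, 1 atm) above the minimum at the reactant end of the path at ωB97M-V/def2-TZVP//B3LYP-D3(BJ)/def2-SVP in the gas phase that comes to 30.4 kcal/mol. Treating the low modes differently yields a barrier in free energy (low modes after Grimme, 1 atm) above the minimum at the reactant end of the path at ωB97M-V/def2-TZVP//B3LYP-D3(BJ)/def2-SVP in the gas phase that comes to 30.3 kcal/mol. Changing the standard state leaves a barrier in free energy (harmonic, 1 M) above the minimum at the reactant end of the path at ωB97M-V/def2-TZVP//B3LYP-D3(BJ)/def2-SVP in the gas phase that comes to 30.4 kcal/mol.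

Last, the same geometries with other levels: on the geometries optimised at B3LYP-D3(BJ)/def2-SVP, the saddle point's and those of the minima on both sides, the barrier in electronic energy above the minimum at the reactant end of the path in the gas phase comes to 27.6 kcal/mol at B3LYP-D3(BJ)/def2-SVP, 27.7 kcal/mol at B3LYP/6-31G(d), 32.5 kcal/mol at M06-2X/6-31G(d) and 31.8 kcal/mol at ωB97M-V/def2-TZVP. As shifts: set against B3LYP-D3(BJ)/def2-SVP, B3LYP/6-31G(d)//B3LYP-D3(BJ)/def2-SVP moves the barrier, counted from the minimum at the reactant end of the path, by 0.1 kcal/mol, which counts as about the same, both in electronic energy in the gas phase. Also, set against B3LYP-D3(BJ)/def2-SVP, M06-2X/6-31G(d)//B3LYP-D3(BJ)/def2-SVP raises the barrier, counted from the minimum at the reactant end of the path, by 4.9 kcal/mol, both in electronic energy in the gas phase.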